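`CC(C)O[C:4]1=[CH:2][C@H:8]2[CH2:5][CH2:11][C@@H:10]1[C:7](C#N)=[C:3]2C#N`

Take the bonds C8-C5 and C10-C11 in this reaction, `CC(C)O[C:4]1=[CH:2][C@H:8]2[CH2:5][CH2:11][C@@H:10]1[C:7](C#N)=[C:3]2C#N>>CC(C)O[c:4]1[cH:2][cH:8][c:3](C#N)[c:7](C#N)[cH:10]1.[CH2:5]=[CH2:11]`: both have to break, and no bond has to be made between atoms that start apart. What do you have in front of you on the left? C8 and C10 are bridgeheads, each with one hydrogen, and three bridges of two carbons run between them. One bridge is C2 and C4, joined by a double bond, with the isopropoxy group on C4. The second is C3 and C7, also joined by a double bond, with a cyano group on each carbon. The third is C5 and C11, two methylene carbons with a single bond between them. C2 and C3 are bonded to C8, while C4 and C7 are bonded to C10.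

What leaves? The third bridge: cut C8-C5 and C10-C11 and the two methylene carbons depart as a molecule of their own, `[CH2:5]=[CH2:11]`. C11-C5 rises to a double bond. And what stays behind? The six carbons C2, C4, C10, C7, C3 and C8 already form a ring as drawn, and that ring is the six-membered ring of `CC(C)O[c:4]1[cH:2][cH:8][c:3](C#N)[c:7](C#N)[cH:10]1`. Each of C8 and C10 ends with three neighbours, one of them hydrogen. C8-C2, C8-C3, C4-C10 and C10-C7 gain double-bond character. C2-C4 and C7-C3, the two double bonds of the reactant, become ring bonds of the product. The isopropoxy group and both cyano groups stay on their carbons, so the two cyano groups end on neighbouring ring atoms.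

How high is the saddle point between these two ends? Energies are electronic, at B3LYP-D3(BJ)/def2-SVP; the barrier is counted from the minimum at the reactant end of the path; each number in a solvent rests on single points at the gas-phase geometries and is set against the gas phase; 0.5 kcal/mol or less counts as about the same. The calculation finds a barrier of 31.5 kcal/mol in the gas phase. In the conductor-like model acetonitrile lowers the barrier by 1.5 kcal/mol and toluene lowers it by 0.8 kcal/mol. In SMD acetonitrile lowers the barrier by 0.8 kcal/mol and toluene raises it by 0.1 kcal/mol: the second counts as about the same as in the gas phase. The two continuum models part most for toluene: SMD gives a barrier 0.9 kcal/mol higher than the conductor-like model. By charge is meant the IAO charge. The labelled atoms are the six ring carbons C2, C3, C4, C7, C8 and C10 and the bridge carbons C5 and C11, and at them C8-C5 and C10-C11 break, C11-C5 rises to a double bond, C8-C2, C8-C3, C4-C10 and C10-C7 gain double-bond character, and C2-C4 and C7-C3 become ring bonds of the product. The labelled atoms bear about as much charge, whatever its sign, at the transition state as at the reactant end of the path. Take 100 steps computed alike whose labelled atoms bear about as much charge, signs aside, at the transition state: acetonitrile in the conductor-like model lowers the barrier in 46 of them, leaves it about the same in 36 and raises it in 18; this step is among the 46 with the lower barrier; in SMD acetonitrile lowers this step's barrier.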